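`C/[CH:8]=[CH:1]\[O:5][CH2:3][CH:7]=[CH2:9]`

Let us start at the board with the two bonds that matter: C8-C9 forms, and O5-C3 breaks. The reactant is `C/[CH:8]=[CH:1]\[O:5][CH2:3][CH:7]=[CH2:9]`, an allyl group hanging on the oxygen of a propenyl ether, and the product is `C[C@@H:8]([CH2:9][CH:7]=[CH2:3])[CH:1]=[O:5]`, an aldehyde with a new stereocentre at C8. We can trace the rest with a finger. C1-O5 rises to a double bond and becomes the carbonyl group. C3-C7 rises to a double bond and becomes the new terminal alkene. C8-C1 drops to a single bond, and C7-C9 drops to a single bond. Six atoms are involved, C8, C1, O5, C3, C7 and C9, and they close a six-membered ring at the transition state, which the calculation finds as a chair.

Now we write our questions on the side of the board. Where on the path does the transition state lie? How high is it? And of the two sigma bonds, which one changes ahead of the other, or do they go together? We leave these open and walk the path.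

Two conventions we need to fix. For the bookkeeping of bonds, the charges are IAO charges and the bond orders are of Wiberg's kind, in the IAO basis. For the energies, what follows is electronic energy at B3LYP-D3(BJ)/def2-SVP in the gas phase wherever nothing else is named, with each barrier counted from the minimum at the reactant end of the path.

We begin at the reactant end and look at the gap between the two carbon termini and at the ether bond. The calculation gives us a point there: at 3% of the stretch of the path in which the bonds change the electronic energy at B3LYP-D3(BJ)/def2-SVP in the gas phase is 12.4 kcal/mol above the minimum at the reactant end of the path, with C8-C9 at 2.72 Å (bond order 0.04), O5-C3 at 1.49 Å (0.87).

Next we want the top of the path. Where does it come? In the calculation the transition state comes at 40% of the stretch of the path in which the bonds change. The two distances we keep watching are again the ones across the ring, and the calculation places them like this: at 40% of the stretch of the path in which the bonds change the electronic energy at B3LYP-D3(BJ)/def2-SVP in the gas phase is 26.2 kcal/mol above the minimum at the reactant end of the path, with C8-C9 at 2.40 Å (bond order 0.29), O5-C3 at 1.94 Å (0.43). The height of this saddle point comes out of the calculation as a 26.2 kcal/mol barrier in electronic energy above the minimum at the reactant end of the path at B3LYP-D3(BJ)/def2-SVP in the gas phase. On the same geometry, the calculation with the second functional gives a 31.5 kcal/mol barrier in electronic energy above the minimum at the reactant end of the path at ωB97M-V/def2-TZVP//B3LYP-D3(BJ)/def2-SVP in the gas phase.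

Now we go past the top and ask what the ring looks like on the product side. The thing to look at is the carbon-carbon contact between the termini on one side of the chair and the oxygen-carbon separation on the other. According to the calculation, at 74% of the stretch of the path in which the bonds change the electronic energy at B3LYP-D3(BJ)/def2-SVP in the gas phase is 13.1 kcal/mol above the minimum at the reactant end of the path, with C8-C9 at 1.98 Å (bond order 0.70), O5-C3 at 2.27 Å (0.11).

Does the path pause anywhere between the two ends? The calculation finds that the path has a single stage.

That leaves the question of sequence between the two sigma bonds, which we put to the bond orders along the whole path. For the breaking bond the calculation finds that O5-C3 reaches half of its change at 36% of the stretch of the path in which the bonds change. For the forming bond it finds that C8-C9 reaches half of its change at 55% of that stretch. As for the sequence, the calculation finds that along the path O5-C3 changes before C8-C9.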